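Bonds to make and break in `CS[Si:3]SC.CC[SiH3:9]>>CC[SiH2:9][SiH:3](SC)SC`: Si3-Si9 forms, Si3-H9 forms, Si9-H9 breaks. Reading the drawn structures, Si3 on the left carries two sulfur atoms, each with a methyl group, and nothing else. Si9 carries an ethyl group and three hydrogens, H9 among them. On the right, Si3 holds both sulfur atoms, the former H9 and Si9, four bonds in all, and Si9 keeps its ethyl group and two hydrogens. So H9 ends up on Si3, and the two silicon atoms end up bonded. The step drawn here, read from left to right, is an insertion of a silylene into the Si-H bond of a hydrosilane. The silylene in this step bears two groups bonded through sulfur on its silicon.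

The saddle point and the minima on both sides were optimised at B3LYP-D3(BJ)/def2-SVP in gas phase; every other level below is a single point on those geometries. How high is the barrier at each level? How far does each number stand from the one at the geometry's own level? And what does the dispersion term do on its own?

Convention for these notes: energies are given in electronic energy at B3LYP-D3(BJ)/def2-SVP in the gas phase and a barrier is counted from the separated molecules, unless something else is named. The geometry's own level gives a barrier that comes to 13.6 kcal/mol above the separated molecules, in electronic energy at B3LYP-D3(BJ)/def2-SVP in the gas phase.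

Next, two levels stripped of the dispersion term. One of them gives a barrier that comes to 21.3 kcal/mol above the separated molecules, in electronic energy at B3LYP/6-31G(d)//B3LYP-D3(BJ)/def2-SVP in the gas phase. The other gives a barrier that comes to 20.3 kcal/mol above the separated molecules, in electronic energy at B3LYP/def2-SVP//B3LYP-D3(BJ)/def2-SVP in the gas phase. Now the dispersion term comes back and the basis set changes. Here the calculation has a barrier that comes to 13.4 kcal/mol above the separated molecules, in electronic energy at B3LYP-D3(BJ)/def2-TZVP//B3LYP-D3(BJ)/def2-SVP in the gas phase. Two further levels remain. The next one comes with a barrier that comes to 13.8 kcal/mol above the separated molecules, in electronic energy at M06-2X/6-31G(d)//B3LYP-D3(BJ)/def2-SVP in the gas phase. The last one comes with a barrier that comes to 7.8 kcal/mol above the separated molecules, in electronic energy at PBE0-D3(BJ)/def2-SVP//B3LYP-D3(BJ)/def2-SVP in the gas phase.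

Now the reaction energies, product against the two reactants, in the same order of levels. The geometry's own level comes with a -30.8 kcal/mol reaction energy between the separate, relaxed molecules of the two sides, in electronic energy at B3LYP-D3(BJ)/def2-SVP in the gas phase. The two levels stripped of the dispersion term carry a -22.2 kcal/mol reaction energy between the separate, relaxed molecules of the two sides, in electronic energy at B3LYP/6-31G(d)//B3LYP-D3(BJ)/def2-SVP in the gas phase and a -22.6 kcal/mol reaction energy between the separate, relaxed molecules of the two sides, in electronic energy at B3LYP/def2-SVP//B3LYP-D3(BJ)/def2-SVP in the gas phase. Back with the dispersion term, the calculation has a -29.4 kcal/mol reaction energy between the separate, relaxed molecules of the two sides, in electronic energy at B3LYP-D3(BJ)/def2-TZVP//B3LYP-D3(BJ)/def2-SVP in the gas phase. The final two levels carry a -29.6 kcal/mol reaction energy between the separate, relaxed molecules of the two sides, in electronic energy at M06-2X/6-31G(d)//B3LYP-D3(BJ)/def2-SVP in the gas phase and a -35.4 kcal/mol reaction energy between the separate, relaxed molecules of the two sides, in electronic energy at PBE0-D3(BJ)/def2-SVP//B3LYP-D3(BJ)/def2-SVP in the gas phase.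

Back to the barrier, and to the distance of each level from the geometry's own, again in the same order. To begin, set against B3LYP-D3(BJ)/def2-SVP, B3LYP/6-31G(d)//B3LYP-D3(BJ)/def2-SVP raises the barrier, counted from the separated molecules, by 7.7 kcal/mol; both barriers are in electronic energy in the gas phase. For the dispersion term on its own, at B3LYP-D3(BJ)/def2-SVP, in electronic energy, the D3(BJ) dispersion term lowers the barrier, counted from the separated molecules, by 6.7 kcal/mol. Next in the order, set against B3LYP-D3(BJ)/def2-SVP, B3LYP-D3(BJ)/def2-TZVP//B3LYP-D3(BJ)/def2-SVP moves the barrier, counted from the separated molecules, by 0.2 kcal/mol: the two values count as about the same; both barriers are in electronic energy in the gas phase. Then, set against B3LYP-D3(BJ)/def2-SVP, M06-2X/6-31G(d)//B3LYP-D3(BJ)/def2-SVP moves the barrier, counted from the separated molecules, by 0.2 kcal/mol: the two values count as about the same; both barriers are in electronic energy in the gas phase. Finally, set against B3LYP-D3(BJ)/def2-SVP, PBE0-D3(BJ)/def2-SVP//B3LYP-D3(BJ)/def2-SVP lowers the barrier, counted from the separated molecules, by 5.8 kcal/mol; both barriers are in electronic energy in the gas phase.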